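`C[C:7]1(N)C[C:6]1(N)[CH:3]=O`

The bonds C7-H3, C3-H3 and C7-C6 are the ones to account for in the step `C[C:7]1(N)C[C:6]1(N)[CH:3]=O>>C[CH:7](N)C[C:6](N)=[C:3]=O`: what happens to each of them, and what barrier does the step carry?

The class of this step gathers steps that start from one molecule, drawn from two public data sets and recomputed alike, in each of which, as here, a carbon-hydrogen bond forms, a carbon-carbon bond breaks, a carbon-hydrogen bond breaks and a carbon-carbon single bond becomes a double bond. In the steps of one class the same bonds change and the same ones share an atom; the members have at most 10 non-hydrogen atoms.

The reactant `C[C:7]1(N)C[C:6]1(N)[CH:3]=O` is a cyclopropane, a three-membered carbon ring made up of C7, C6 and one unlabelled methylene carbon. C7 carries a methyl group and an amino group. C6 carries an amino group and a formyl group, which stands outside the ring; the carbon of that aldehyde group is C3, double-bonded to oxygen and bearing the hydrogen H3. C7-H3 forms between the ring carbon with the methyl group and the aldehyde hydrogen. C3-H3 breaks. C7-C6 breaks, and this opens the ring at the bond between its two substituted carbons. C6-C3, a single bond in the reactant, rises to a double bond. At the saddle point C7, C6, C3 and H3 form a ring of four atoms. The product is an open-chain ketene, `C[CH:7](N)C[C:6](N)=[C:3]=O`, with C3 bound to C6 and oxygen alone, and with the former H3 on C7 beside the methyl and amino groups.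

Electronic energies in the gas phase, barriers from the minimum at the reactant end of the path; both levels on geometries from B3LYP-D3(BJ)/def2-SVP. From M06-2X/def2-TZVP to ωB97M-V/def2-TZVP this step's barrier goes from 44.7 kcal/mol to 43.2 kcal/mol: by -1.5 kcal/mol. Over 309 steps of the class, computed alike, that change has a median of +0.2 kcal/mol; its middle eight tenths run from -1.6 kcal/mol to +1.3 kcal/mol: this step lies inside that span. The class's median move is small, +0.2 kcal/mol, so it is the allowance that counts; for a next step of this class computed alike, add the class's median to its barrier at M06-2X/def2-TZVP and allow 1.8 kcal/mol either way for the barrier at ωB97M-V/def2-TZVP: it held in eight of ten or more of these steps. Taken as it is, this step's barrier at M06-2X/def2-TZVP misses the one at ωB97M-V/def2-TZVP by 1.5 kcal/mol; once the median is added the distance is 1.7 kcal/mol (the sum: 44.9 kcal/mol): within the allowance; for this one step adding the median widens the miss. The 309 steps counted include this step.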